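Question: how high is the barrier for the addition of `[O-:6][N+:4]#[C:5]Br` to the allyl group of `[CH2:1]=[CH:3]CN1C(=O)C=CC1=O`, and what does that figure depend on?

Read the structures as drawn. In the dipole, C5 carries the bromine and is tied to N4, which bears the positive formal charge, while O6 bears the negative one. In the alkene partner, C1 is a terminal methylene end, and C3 carries the methylene group that leads to the imide nitrogen. C5-C3 forms and O6-C1 forms, giving the ring of `O=C1C=CC(=O)N1C[C@@H]1CON=C1Br`; at the transition state the reacting atoms form a ring of five.

The forecaster reasoned that the allyl alkene would behave as an unactivated one, with the imide expected to matter hardly at all through the methylene link. It thought that the bromine should make the dipole somewhat more electrophilic and should leave the approach to C3 open. For the reaction energy the forecaster argued that two sigma bonds would replace two weaker pi bonds in a relaxed ring, so a strongly downhill step was expected.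

For all that comes next, energies are given in electronic energy at ωB97M-V/def2-TZVP//B3LYP-D3(BJ)/def2-SVP in the gas phase, unless something else is named, and a barrier is counted from the separated molecules. The saddle point stands at a barrier in electronic energy above the separated molecules at ωB97M-V/def2-TZVP//B3LYP-D3(BJ)/def2-SVP in the gas phase that comes to 9.5 kcal/mol. On this quantity, the blind forecast of 14.0 kcal/mol for the barrier in electronic energy above the separated molecules at ωB97M-V/def2-TZVP//B3LYP-D3(BJ)/def2-SVP in the gas phase came out 4.5 kcal/mol too high. The product side lies at a reaction energy of -58.8 kcal/mol in electronic energy between the separate, relaxed molecules of the two sides at ωB97M-V/def2-TZVP//B3LYP-D3(BJ)/def2-SVP in the gas phase. The blind forecast of -46.0 kcal/mol for the reaction energy in electronic energy between the separate, relaxed molecules of the two sides at ωB97M-V/def2-TZVP//B3LYP-D3(BJ)/def2-SVP in the gas phase came out 12.8 kcal/mol too high.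

Now the kind of energy. With the vibrational ground level included, going from electronic energy to electronic energy with zero-point energy at B3LYP-D3(BJ)/def2-SVP in the gas phase moves the barrier, counted from the separated molecules, by 0.9 kcal/mol, which counts as about the same. One kind further, going from electronic energy to enthalpy at B3LYP-D3(BJ)/def2-SVP in the gas phase moves the barrier, counted from the separated molecules, by 0.0 kcal/mol, which counts as about the same. The free energy is another matter, and the calculation finds a barrier in free energy (harmonic, 1 atm) above the separated molecules at ωB97M-V/def2-TZVP//B3LYP-D3(BJ)/def2-SVP in the gas phase that comes to 23.0 kcal/mol. With the low modes treated differently the result is a barrier in free energy (low modes after Grimme, 1 atm) above the separated molecules at ωB97M-V/def2-TZVP//B3LYP-D3(BJ)/def2-SVP in the gas phase that comes to 23.2 kcal/mol. The standard state of a free energy for dissolved species is a fixed concentration of one mole per litre in place of a fixed gas pressure. Referred to that state, the same saddle point has a barrier in free energy (harmonic, 1 M) above the separated molecules at ωB97M-V/def2-TZVP//B3LYP-D3(BJ)/def2-SVP in the gas phase that comes to 21.1 kcal/mol.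

Finally the starting point of the count. The two partners form a complex ahead of the saddle point, and from there one obtains a barrier in electronic energy above the complex of the two partners at ωB97M-V/def2-TZVP//B3LYP-D3(BJ)/def2-SVP in the gas phase that comes to 16.4 kcal/mol. At the level of the geometry, counted from the complex of the two partners the barrier in electronic energy at B3LYP-D3(BJ)/def2-SVP in the gas phase is 8.9 kcal/mol higher than counted from the separated molecules. The depth of the complex is no sharp number here: in a double-zeta basis close partners borrow each other's basis functions, and that lowers both the complex and the transition state by a few kcal/mol against the separated molecules.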